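Here is the step I am looking at: `c12n([n:4]ccc1)c(c(Nc1n[nH]cc1)n2)-c1nc(C)nc(c1)NC.[CH3:2][Br:5]>>c1(n2c(nc1Nc1n[nH]cc1)ccc[n+:4]2[CH3:2])-c1nc(C)nc(NC)c1.[Br-:5]`. How high is its barrier, and what does the transition state look like?

Seeing only the structures, the forecaster pictured N4 attacking C2 from the back as Br5 leaves, which would give a cation and an anion. The forecaster reasoned that pulling those charges apart would be costly. It expected a late transition state, with the carbon-bromine bond stretched and the forming N4-C2 bond longer than its final length. The forecaster reasoned that the neighbouring nitrogen might lower the basicity of N4 somewhat, but that its lone pair could gain a small alpha effect. The forecaster argued that the large fused system and its amino groups should spread the growing positive charge. That should bring the barrier down compared with a small amine or plain pyridine. It reasoned that attraction between the big substrate and the bromomethane would pull the number down further. From this the forecaster inferred one figure for the barrier and one length for each of the two changing bonds.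

Now let us set that aside and read the drawn structures for ourselves. N4 is neutral in the substrate and positive in the product, and Br5 appears as bromide. Two bonds change: N4-C2 forms and C2-Br5 breaks.

As drawn, the step is an SN2 attack on an alkyl halide by a pyridine-type ring nitrogen.

Behind both geometries and energies stands OrbMol v2, which is a neural network potential. The measure is gas-phase electronic energy, from the separated molecules, where nothing else is named.

Your first question was the barrier. For this step the calculation yields a 38.3 kcal/mol barrier. The blind guess of 18.0 kcal/mol for the barrier turned out 20.3 kcal/mol too low. The path was traced from one initial conformer.

Your second question was the look of the transition state, and we can take it piece by piece. Wiberg bond orders and charges are from GFN2-xTB. The three atoms N4, C2 and Br5 show N4-C2-Br5 at 177° in the transition structure. The two changing bonds show an N4-C2 bond order of 0.47 at the transition state and a C2-Br5 bond order of 0.45.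

Lengths give the same geometry in ångströms, so take the breaking bond on its own. The bromomethane shows C2-Br5 measuring 1.94 Å at the reactant end of the path. Next to it stands C2-Br5 at 2.56 Å in the transition structure. The forecast of 2.45 Å for C2-Br5 was 0.11 Å too short.

The forming bond comes next. The cation has N4-C2 at 1.47 Å at the end of the path. Against that stands N4-C2 at 1.86 Å in the transition structure. The guess of 2.02 Å for N4-C2 lay 0.16 Å too long. The potential was built to copy ωB97M-V with def2-TZVPD.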